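Notes to self, reading the drawing before anything else: `C/[C:1](=[N:8]\c1ccc(Br)cc1)[O:6][c:3]1ccccc1>>C[C:1]([N:8](c1ccc(Br)cc1)[c:3]1ccccc1)=[O:6]`. The groups around the reacting atoms come first. C1 carries a methyl group, a double bond to N8 and a single bond to O6. O6 has one further neighbour, C3, the ring carbon of a phenyl group with no substituent anywhere on it: both ortho positions next to C3 carry plain hydrogens. N8 has one aromatic ring of its own, a phenyl group with a bromine atom para to the nitrogen. That gives an open chain O6-C1-N8 with one aromatic ring on each end and the methyl group on the middle carbon.

The reactant is a phenyl acetimidate, an aryl ester of an imidic acid, with two heteroatoms on one carbon. The whole change is a move of the unsubstituted phenyl group from oxygen to nitrogen, inside one molecule, with no second partner involved. C3-O6 breaks and C3-N8 forms. In the same step, C1-N8 drops to a single bond and O6-C1 rises to a double bond.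

The product is a tertiary amide: N8 now bears two aromatic rings and the carbonyl carbon C1, and O6 is a carbonyl oxygen.

The numbers of 36 reactions of our own computing, each, as drawn, a Chapman rearrangement, stand together on a card (a summary in numbers, counted over reactions of one class) of this reaction's class; they all start from an aryl or pyridin-2-yl N-methylimidate, a phenyl acetimidate with an aryl or furyl group on nitrogen, or phenyl N-(3-methoxyphenyl)formimidate, with a second aromatic ring on the imidoyl carbon, on the ring that shifts or on nitrogen. Measured from the minimum at the reactant end of the path, every barrier here is an electronic energy at ωB97M-V/def2-TZVP//B3LYP-D3(BJ)/def2-SVP in the gas phase. The card's barriers: median 41.0 kcal/mol; eight in ten from 39.4 kcal/mol to 44.5 kcal/mol. How far the median of the others carries as an estimate, the members show: left out in turn and given it, they are missed by 1.8 kcal/mol on the mean; for 53% of them it lies within two kcal/mol. This reaction's own estimate, made without it, is 40.8 kcal/mol. This reaction's barrier from the calculation itself is 43.6 kcal/mol. Against the card's middle eight tenths this barrier lies inside the span. The estimate stands 2.8 kcal/mol too low, which is larger than the 1.8 kcal/mol that the card errs by on the mean. At the saddle point, C3-N8 measures 1.81 Å to 1.89 Å in eight of ten of the card's reactions, 1.83 Å by the card's estimate and 1.86 Å in the calculation; C3-O6 measures 1.69 Å to 1.79 Å in eight of ten of the card's reactions, 1.70 Å by the card's estimate and 1.76 Å in the calculation.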